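Groups first, straight off the drawing of `CCC1(CC)C[CH:3]([S@@:5](C)=[O:7])[CH2:9]1`: C3 carries a methyl sulfoxide group, with S5 bonded to a methyl group and double-bonded to O7, and S5 is drawn as a stereocentre. C3 also bears one hydrogen and has a ring methylene as its other carbon neighbour. Next to it, C9 is a ring methylene that holds H9 and one further hydrogen, and its other carbon neighbour is the ring carbon with the two ethyl groups. The ring of this reactant has four carbons. The whole step as drawn: `CCC1(CC)C[CH:3]([S@@:5](C)=[O:7])[CH2:9]1>>CCC1(CC)C[CH:3]=[CH:9]1.C[S:5][OH:7]`. As drawn, from left to right, this step is a sulfoxide syn elimination. On the hydrogen side, the H9-C9 bond breaks and the H9-O7 bond forms. On the sulfur side, the C3-S5 bond breaks. C9-C3 rises to a double bond. New in `CCC1(CC)[CH:9]=[CH:3]C1` is that double bond, with C3 and C9 each now bearing one hydrogen. The second product, `C[S:5][OH:7]`, has O7 between S5 and H9, singly bonded to each. The two barriers are taken from the reactant at its lowest located minimum; one level serves throughout, B3LYP-D3(BJ)/def2-SVP in the gas phase, for geometries and harmonic frequencies too; in this class one molecule passes through the saddle point. No vibration is ever at rest; what all of them keep at absolute zero is the zero-point energy, and its change enters the barrier. -4.4 kcal/mol: that is the correction of this step, whose barrier is 28.7 kcal/mol in electronic energy and 24.3 kcal/mol with zero-point energy. Over 127 counted steps of the class: a median correction of -3.9 kcal/mol, -4.3 kcal/mol to -3.6 kcal/mol for four in five; this step's correction lies under that range. For a further step of the class: its electronic barrier less 3.9 kcal/mol, margin 0.4 kcal/mol: enough in at least four of five counted steps. Checked on this step itself: 24.8 kcal/mol from the rule, 24.3 kcal/mol from the calculation, a distance of 0.5 kcal/mol, outside the margin. Oxidised sulfur needs a larger basis than def2-SVP. With the geometries unchanged, a better level, ωB97M-V/def2-TZVP, gives this step an electronic barrier of 41.2 kcal/mol.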